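Start with the groups around the reacting atoms, as drawn: `C[Si](C)(C)C[C-:6]([CH:9]=[CH2:8])[N+:5]#[C:3]C>>C[Si](C)(C)C[C:6]1=[CH:9][CH2:8][C:3](C)=[N:5]1`. As drawn, from left to right, this step is a 1,5-electrocyclisation of a C-vinyl nitrile ylide.

On the left stands an open-chain molecule with formal charges on two neighbouring atoms: C6 carries the minus charge and N5 the plus charge. C6 has three partners: N5, the vinyl carbon C9, and a methylene carbon that links it to a trimethylsilyl group. N5 is joined to C3 by a triple bond, and C3 carries a methyl group. C8, the terminal carbon of the vinyl group, is a methylene end with two hydrogens and no substituent. On the right stands a neutral molecule built on a five-membered ring of four carbons and one nitrogen. The ring runs from N5 to C3, on to C8 and C9, then to C6 and back to N5. The one new bond is C3-C8, and the drawing shows no bond gone entirely. C6-C9 rises to a double bond, and C9-C8 drops to a single bond. The triple bond between nitrogen and the methyl-bearing carbon of the left side appears as a ring double bond on the right. The double bond at C6 now lies inside the ring, and C6 still carries the silicon-bearing side chain.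

Each reaction energy is taken between the reactant and the product, each at its lowest located minimum; the geometries come from B3LYP-D3(BJ)/def2-SVP and stay the same at both levels; electronic energies in the gas phase are used throughout. From B3LYP-D3(BJ)/def2-SVP to B3LYP-D3(BJ)/def2-TZVP this step's reaction energy goes from -43.1 kcal/mol to -41.6 kcal/mol; that is a shift of +1.5 kcal/mol. In this class, with 99 steps counted, the shift has a median of +1.2 kcal/mol, eight of ten from +0.6 kcal/mol to +1.9 kcal/mol; among those counted, this step lies inside that span. For a further step in this class, the reaction energy at B3LYP-D3(BJ)/def2-TZVP is estimated as the one at B3LYP-D3(BJ)/def2-SVP plus 1.2 kcal/mol, give or take 0.7 kcal/mol (how far that span reaches from its median); that margin is on the change of level alone. For this step the rule yields -43.1 kcal/mol plus 1.2 kcal/mol, that is -41.9 kcal/mol; at B3LYP-D3(BJ)/def2-TZVP the calculation gives -41.6 kcal/mol, 0.3 kcal/mol away, inside the margin. This step's reaction energy is better taken from ωB97M-V/def2-TZVP, which on the same geometries gives -52.3 kcal/mol.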